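What has to be made and broken in `C[C:4]#[N+:9][C-:5](c1ccc(C(F)(F)F)cc1)[CH:7]=[CH2:6]>>C[C:4]1=[N:9][C:5](c2ccc(C(F)(F)F)cc2)=[CH:7][CH2:6]1`, and how far does the barrier of this step depend on the kind of calculation behind it?

Take the bonds in turn. One bond has to be made, C4-C6, and it joins the two ends of a chain of five atoms. Nothing has to be broken outright: the other changes that the drawings show are changes of order. C4-N9 is drawn as a triple bond in the reactant and as a double bond in the product. C7-C6 drops to a single bond. C5-C7 rises to a double bond. As drawn, from left to right, this step is a 1,5-electrocyclisation of a C-vinyl nitrile ylide.

Now read the reactant along its chain. C4 carries a methyl group and is linked by its triple bond to N9, which bears the formal positive charge. N9 is bonded to C5, which bears the formal negative charge. C5 has two further neighbours: a phenyl ring with a trifluoromethyl group at the position para to C5, and the vinyl group, made up of C7, with one hydrogen, and C6, a methylene end. So the chain runs C4, N9, C5, C7, C6, and the methyl group and the aryl ring stand outside it as substituents.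

The product is a five-membered ring with no formal charges left: C4 bears the methyl group, C5 the aryl ring, C7 one hydrogen and C6 two.

Gas phase, electronic energies, barriers from the reactant at its lowest located minimum; the geometries come from B3LYP-D3(BJ)/def2-SVP. From M06-2X/def2-TZVP to ωB97M-V/def2-TZVP this step's barrier goes from 11.6 kcal/mol to 8.9 kcal/mol: by -2.7 kcal/mol. Over 39 steps of the class, computed alike, that change has a median of -2.8 kcal/mol; its middle eight tenths run from -3.2 kcal/mol to -2.6 kcal/mol: this step lies inside that span. The barrier at M06-2X/def2-TZVP with the class's median added came within 0.4 kcal/mol of the barrier at ωB97M-V/def2-TZVP in eight of ten or more of these steps: allow for as much on a next step of the class. For this step too the sum came within the allowance: 8.8 kcal/mol, 0.1 kcal/mol from its barrier at ωB97M-V/def2-TZVP; without the median added the miss is 2.7 kcal/mol; this step is one of the 39 steps counted.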